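As drawn, the reactant `[H]/[N:4]=[C:3](\NC)[CH:7]=O` has a central carbon, C3, that carries three groups: the imine nitrogen N4, which bears one hydrogen; a methylamino group; and the formyl carbon C7 with its oxygen. In the product `C[NH+]=[C-:3][NH:4][CH:7]=O` the formyl group stands on N4, and C3 is left with two neighbours only, N4 and the methyl-bearing nitrogen, drawn with a formal negative charge on carbon and a formal positive charge on that nitrogen. Reading one structure against the other, N4-C7 forms and C3-C7 breaks. C3-N4, drawn double in the reactant, drops to a single bond in the product, while the bond from C3 to the methyl-bearing nitrogen rises from single to double. The three reacting atoms C3, N4 and C7 make up a ring of three atoms at the transition state.

What would one expect from these structures alone? The forecaster pictured the formyl carbon crossing from one end of the carbon-nitrogen double bond to the other through a bridged arrangement. It reasoned that the product, with its two-coordinate carbon, should lie well above the delocalised reactant, so that the transition state would be late. The forecaster argued that the departing and the arriving bond would be coupled through the bridge, so that the two would change together. A single stage was expected, since the forecaster thought that no second event was there to separate. For the height, the forecaster judged that an unassisted shift of the formyl group that also creates such a carbon centre should be costly.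

Two conventions are needed for following the path. On energies, barriers are counted from the minimum at the reactant end of the path; unless something else is named they are given in electronic energy, in the gas phase, at B3LYP-D3(BJ)/def2-SVP. On bonding, by bond order is meant the Wiberg bond order in the IAO basis, by charge the IAO charge.

The thing to look at on the reactant side of the path is how close C7 stands to N4 while it is still attached to C3: at 26% of the stretch of the path in which the bonds change the electronic energy at B3LYP-D3(BJ)/def2-SVP in the gas phase is 43.9 kcal/mol above the minimum at the reactant end of the path, with N4-C7 at 1.79 Å (bond order 0.39), C3-C7 at 1.57 Å (0.83).

The next question is where the top lies and how high it is. In the calculation, the transition state comes at 38% of the stretch of the path in which the bonds change. The climb to it comes out as a barrier of 49.4 kcal/mol in electronic energy above the minimum at the reactant end of the path at B3LYP-D3(BJ)/def2-SVP in the gas phase. A single-point energy on the same geometries yields a barrier of 49.4 kcal/mol in electronic energy above the minimum at the reactant end of the path at ωB97M-V/def2-TZVP//B3LYP-D3(BJ)/def2-SVP in the gas phase. Regarding the height, the blind forecast of 56.0 kcal/mol for the barrier in electronic energy above the minimum at the reactant end of the path at B3LYP-D3(BJ)/def2-SVP in the gas phase was 6.6 kcal/mol too high. As to the place of the saddle point, the blind forecast that the transition state would be late does not hold: judged by how far the bond changes have come, the transition state is central.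

How do the two bonds to C7 stand relative to each other there? At the transition state, C3-C7 is less advanced than N4-C7. Over the whole stretch, N4-C7 reaches half of its change at 34% of the stretch of the path in which the bonds change, and C3-C7 reaches half of its change at 46% of that stretch. On the sequence itself, the blind forecast that the two bonds would change together along the path has the numbers leaning against it: they put N4-C7 ahead, though not by enough on every measure for a firm call.

Beyond the top, what remains to be inspected is the contact of C7 with the carbon it is leaving, and the energy on the product side: at 75% of the stretch of the path in which the bonds change the electronic energy at B3LYP-D3(BJ)/def2-SVP in the gas phase is 35.4 kcal/mol above the minimum at the reactant end of the path, with N4-C7 at 1.44 Å (bond order 0.96), C3-C7 at 2.10 Å (0.14).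

The blind forecast that the path would run in one stage holds: the path has a single stage.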